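Which bonds have to be made and broken in `N[CH:5]=[O:9].C[CH:8]([OH:2])[CH:7](C)N>>C[CH:8]=[O:2].C[CH:7](N)[CH:5](N)[OH:9]`, and what becomes of its barrier between two kinds of calculation?

The bonds that change in this step: a carbon-carbon bond forms, a hydrogen-oxygen bond forms, a carbon-carbon bond breaks, a hydrogen-oxygen bond breaks, a carbon-oxygen single bond becomes a double bond and a carbon-oxygen double bond becomes a single bond; the members of its class, steps that start from two molecules, drawn from a public data set and recomputed here, share this pattern. Of a structure only the changing bonds, and which of them have an atom in common, decide on membership; 10 non-hydrogen atoms is the largest member's size.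

Take the two molecules in turn. `N[CH:5]=[O:9]` is formamide: C5 carries an amino group and a hydrogen, and a double bond joins it to O9. `C[CH:7](N)[CH:8](C)[OH:2]` is an amino alcohol with two neighbouring carbons, joined by C7-C8. C8 carries a methyl group, a hydrogen and the hydroxyl group O2-H2, and C7 carries a methyl group, an amino group and a hydrogen.

Now the labelled bonds. C5-C7 forms and O9-H2 forms, while C7-C8 breaks and H2-O2 breaks. C8-O2 rises to a double bond and C5-O9 drops to a single bond. At the saddle point, the reacting atoms C5, C7, C8, O2, H2 and O9 form a ring of six atoms.

Two molecules come out. `C[CH:8]=[O:2]` is acetaldehyde, its C8 now bearing a methyl group, a hydrogen and a double bond to O2. `C[CH:7](N)[CH:5](N)[OH:9]` is a new amino alcohol, its C5 now bearing an amino group, a hydrogen, the hydroxyl group O9-H2 and C7.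

Electronic energies in the gas phase, barriers from the separated molecules; both levels on geometries from B3LYP-D3(BJ)/def2-SVP. From B3LYP/def2-SVP to B3LYP-D3(BJ)/def2-SVP this step's barrier goes from 74.8 kcal/mol to 69.2 kcal/mol: by -5.6 kcal/mol. The class's own record, 119 steps computed alike: a median move of -6.4 kcal/mol, eight of ten from -8.1 kcal/mol to -5.0 kcal/mol: this step lies inside that span. A next step of this class computed alike: its barrier at B3LYP/def2-SVP plus the class's median, give or take 1.7 kcal/mol, is what to expect at B3LYP-D3(BJ)/def2-SVP: it held in eight of ten or more of these steps. With nothing added this step's barriers at B3LYP/def2-SVP and at B3LYP-D3(BJ)/def2-SVP lie 5.6 kcal/mol apart; with the median added the sum reads 68.4 kcal/mol and misses by 0.8 kcal/mol: within the allowance. This step is itself among the 119 steps counted.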